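At the transition state of this step, are the two new carbon-carbon bonds equal in length?

The reaction as drawn is `N(C(c1ccc(-[c:8]2[n:6][n:9][c:2]([n:7][n:11]2)C)cc1)=O)c1ncnc2n(cc(c12)C1CCCCC1)[C@H]1[C@@H](C[C@H](O1)CO)O.O([CH:5]=[CH2:10])C>>C1CCC(CC1)c1c2c(n([C@@H]3O[C@H](CO)C[C@H]3O)c1)ncnc2NC(=O)c1ccc(cc1)[C@:8]12[CH2:10][C@@H:5](OC)[C@:2](C)([N:7]=[N:11]1)[N:9]=[N:6]2`. The reaction is a cycloaddition of an alkene to a tetrazine, as far as the bicycle that still holds nitrogen.

What do the drawn structures give us to work with? The substrate carries a six-membered ring with four nitrogen atoms. On that ring, C2 bears a methyl group, and C8 bears an aryl ring with an amide group on it. In the methyl vinyl ether, C5 bears the methoxy group and C10 is the methylene end.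

Which bonds have to change? Two bonds form: C8-C10 joins the methylene end to the aryl-bearing ring carbon, and C2-C5 joins the methoxy-bearing carbon to the methyl-bearing ring carbon. C10-C5 becomes a single bond. In the product, N7-N11 and N6-N9 are drawn as double bonds. The coordinates and energies stem from a neural network potential named OrbMol v2. The potential was built to copy ωB97M-V with def2-TZVPD. Energies and geometries both include a correction from a small network taught on similar steps at the potential's target DFT level.

The two ring carbons carry different groups, and the two alkene carbons do too. What does that pairing look like at the saddle point? In the optimised structure, C8-C10 at the saddle, 2.00 Å, is shorter than C2-C5, 2.19 Å.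

How do the bonds read by order? Here GFN2-xTB provided charges and Wiberg bond orders. The new bonds show a bond order of 0.41 for C8-C10 at the saddle and a bond order of 0.26 for C2-C5. The alkene pair has a bond order of 1.43 for C10-C5. Within the ring, the nitrogen pairs have a bond order of 1.56 for N7-N11 and a bond order of 1.54 for N6-N9.

Which molecule gives up charge? In the calculation, the methyl vinyl ether has given up electron density at the transition state, and the substrate has taken up electron density at the saddle point.

How large is the barrier, and where does the step finish? For what comes now, barriers are counted from the separate molecules, in gas-phase electronic energy. The calculation returns a 15.0 kcal/mol barrier for this step. The product side comes out with a reaction energy of -16.9 kcal/mol between the isolated, relaxed molecules of the two sides. A single starting conformer stands behind the barrier.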